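`CO[C:8]1=[C:10](C)[O:6][C:4](=[O:2])[C:7]1=[O:3]`

The bonds O6-C4 and C4-C7 are the two at issue in `CO[C:8]1=[C:10](C)[O:6][C:4](=[O:2])[C:7]1=[O:3]>>CO[C:8]([C:10](C)=[O:6])=[C:7]=[O:3].[C-:4]#[O+:2]`. As drawn, from left to right, this step is a loss of carbon monoxide from a furan-2,3-dione to an alpha-oxoketene. The reactant is a five-membered ring of O6, C4, C7, C8 and C10. C4 carries O2 as a carbonyl oxygen and links O6 to C7, and C7 carries O3 as a carbonyl oxygen as well. C8 bears a methoxy group, C10 bears a methyl group, and C8-C10 is the carbon-carbon double bond of the ring. O6-C4 and C4-C7 break, and no new bond joins atoms that were apart in the reactant. C4 departs with O2 as carbon monoxide, drawn with a triple bond and a formal charge on each of the two atoms. O6-C10 rises to a double bond, which makes C10 the carbonyl carbon of an acetyl group. C8-C10 drops to a single bond. C7-C8 rises to a double bond, and C7 ends as the ketene carbon, doubly bonded to both C8 and O3. In the open-chain product, C8 carries the methoxy group and the acetyl group. The geometries are those optimised in the gas phase, and a solvent model enters by single-point energies on them; one level serves throughout, B3LYP-D3(BJ)/def2-SVP, and the energies are electronic; the zero of every barrier is the reactant at its lowest located minimum. For this step the calculation gives a barrier of 33.2 kcal/mol in the gas phase and of 34.5 kcal/mol in a conductor-like polarizable continuum model of toluene, a shift of +1.3 kcal/mol with the change of medium. Looking at all 368 counted steps of this class, eight of ten shifts lie from +0.9 kcal/mol to +2.0 kcal/mol, around a median of +1.7 kcal/mol; this step is one of the counted; it lies within that span. Should a further step of the class come up, the barrier in the conductor-like model of toluene is estimated as the one in the gas phase plus 1.7 kcal/mol; the margin on that is 0.8 kcal/mol (so far does the span reach from its median); the margin tells how well the one medium's barrier can stand in for the other's, nothing on the continuum model's accuracy. On the present step 33.2 kcal/mol plus 1.7 kcal/mol comes out at 34.9 kcal/mol; the barrier computed in the conductor-like model of toluene is 34.5 kcal/mol, and that leaves 0.4 kcal/mol, inside the margin; with nothing added the gap would be 1.3 kcal/mol.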